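Start with what sits around the reacting atoms. In `COc1ccc([C:6]#[N+:7][CH2-:4])cc1` the carbon C6 carries the methoxy-substituted phenyl ring and is drawn with a triple bond to N7, which bears a formal positive charge. N7 is joined in turn to C4, a methylene end that is drawn with a formal negative charge and has nothing but hydrogens on it. The other molecule, `NC(=O)[CH:1]=[CH2:8]`, is an alkene. Its carbon C1 carries the primary amide group, and its carbon C8 is an unsubstituted methylene end.

The product `COc1ccc([C:6]2=[N:7][CH2:4][CH2:8][C@@H:1]2C(N)=O)cc1` tells us how the pieces are joined. C6-C1 forms, which puts the aryl-bearing carbon next to the amide-bearing carbon. C4-C8 forms, which links the two methylene ends. The result is a five-membered ring holding one nitrogen. The link between the two alkene carbons, C1-C8, drops to a single bond, and C6-N7 drops from a triple to a double bond. C1 becomes a stereocentre in the ring, with the amide group still attached. In the transition state in the calculation, the amide carbonyl group is s-cis to the reacting C1-C8 double bond.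

Three things are open for anyone who wants to picture this reaction. How high is the climb? Where along the path does the top sit? And how far apart are the carbon atoms of the two new bonds at the top, and again near the end?

Two conventions are needed for the numbers: energies are given in electronic energy at B3LYP-D3(BJ)/def2-SVP in the gas phase, unless something else is named, and a barrier is counted from the complex of the two partners, and the bond orders are of Wiberg's kind, in the IAO basis.

Take the height to begin with. The computed path has a 2.6 kcal/mol barrier in electronic energy above the complex of the two partners at B3LYP-D3(BJ)/def2-SVP in the gas phase. A single-point energy on the same geometry gives a 4.2 kcal/mol barrier in electronic energy above the complex of the two partners at ωB97M-V/def2-TZVP//B3LYP-D3(BJ)/def2-SVP in the gas phase.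

Now the location of the top. In the calculation, the transition state lies at 27% of the stretch of the path in which the bonds change, and judged by how far the bond changes have come, the transition state is early.

What do the two pairs of carbon atoms look like close to that region? Look at the gap between the aryl-bearing carbon and the amide-bearing carbon, and at the gap between the two methylene ends: at 24% of the stretch of the path in which the bonds change the electronic energy at B3LYP-D3(BJ)/def2-SVP in the gas phase is 2.6 kcal/mol above the complex of the two partners, with C6-C1 at 2.58 Å (bond order 0.15), C4-C8 at 2.45 Å (0.23).

Does anything interrupt the way to the ring, such as a resting place with one bond made and the other still open? On this point, along the path the bonds change in one stage. For each new bond the calculation also marks its midpoint: C6-C1 is half changed at 57% of the stretch of the path in which the bonds change, and C4-C8 is half changed at 44% of that stretch.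

What remains is the product end. The things to look at there are the same two carbon-carbon distances, now within the ring, and the energy relative to the starting complex: at 97% of the stretch of the path in which the bonds change the electronic energy at B3LYP-D3(BJ)/def2-SVP in the gas phase is 47.1 kcal/mol below the complex of the two partners, with C6-C1 at 1.78 Å (bond order 0.86), C4-C8 at 1.56 Å (0.97).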